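`CC(=O)[C:4]#[N+:2][O-:7].CS[C:3](C)=[CH2:9]>>CS[C@@:3]1(C)[O:7][N:2]=[C:4](C(C)=O)[CH2:9]1` shows a nitrile oxide that bears an acetyl group meeting an alkene whose inner carbon bears a methyl and a methylthio group; a ring of five atoms, a dihydroisoxazole, closes. Two bonds form: C4-C9 and O7-C3. Of the carbon, nitrogen and oxygen of the nitrile oxide and the two alkene carbons, whose charge changes most on the way to the transition state?

In the naming used from here on, partner A is `CC(=O)[C:4]#[N+:2][O-:7]`, which bears N2, C4 and O7, and partner B is `[CH2:9]=[C:3](C)SC`, which bears C3 and C9. For the starting point of the alkene and the nitrile oxide, at the reactant end of the path the two partners lie side by side in one complex.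

Reactant end of the path, transition state, product end: in that order, the labelled atoms' IAO charges, at B3LYP-D3(BJ)/def2-SVP, in e: C4 -0.06, -0.03, 0.06; N2 0.33, 0.22, -0.06; O7 -0.33, -0.35, -0.25; C9 -0.32, -0.31, -0.28; C3 -0.08, -0.06, 0.13. N2 is the middle atom of the nitrile oxide, drawn with a formal positive charge between carbon C4 and oxygen O7, and among the labelled atoms N2 has become more negative by 0.11 e on the way to the transition state, more than any other. Of the whole shift in charge on the labelled atoms the larger part lies after the transition state. With the alkene and its methylthio group counted as one molecule, partner B as a whole bears a net charge of +0.15 e at the transition state: it has given up that much negative charge to the other partner.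

Once more in the order reactant end of the path, transition state, product end, the bonds that change have these Wiberg orders (IAO basis, at B3LYP-D3(BJ)/def2-SVP): C4-C9 0.00, 0.28, 1.00; O7-C3 0.00, 0.10, 0.89; C4-N2 2.28, 2.05, 1.76; C9-C3 1.89, 1.62, 1.00; N2-O7 1.48, 1.44, 1.08. C4-C9 joins the nitrile oxide carbon, next to the acetyl group, to the methylene end of the alkene, whereas O7-C3 joins the oxide oxygen to the carbon that holds methyl and methylthio; at the transition state C4-C9, which forms, has gone through 28% of its change in bond order, the most among the bonds that form or break, and O7-C3, which forms, through 11%, the least. Reactant end of the path, transition state, product end: in that order, the sum of the Wiberg orders of the changing bonds that end at one atom: N2 (C4-N2 and N2-O7): 3.76, 3.49, 2.84, the transition state's neither the lowest nor the highest of the three by as much as 0.10.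

For the closure of the ring between the nitrile oxide and the alkene the calculation gives a barrier in electronic energy above the separated molecules at ωB97M-V/def2-TZVP//B3LYP-D3(BJ)/def2-SVP in the gas phase that comes to 7.2 kcal/mol.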